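The ring in which the bonds change at the saddle point has five atoms, and all of them can be picked out of the reaction as drawn: `CN(C)C(=O)[CH:5]=[N+:9]=[N-:4].COC[C:3]#[N:7]>>COC[C:3]1=[N:7][N:4]=[N:9][C@@H:5]1C(=O)N(C)C`.

The step drawn here, read from left to right, is a 1,3-dipolar cycloaddition of a diazo compound to a nitrile.

The diazo compound is `CN(C)C(=O)[CH:5]=[N+:9]=[N-:4]`. Its three reacting atoms form a chain that runs C5, N9, N4. C5 carries one hydrogen and the dimethylamide group, attached through the carbonyl carbon, and has a double bond to N9. N9 bears the formal plus charge, and N4, at the end of the chain, bears the formal minus charge, so the molecule is neutral overall.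

The nitrile is `COC[C:3]#[N:7]`. Its two reacting atoms are C3 and N7, joined by a triple bond. C3 carries a methoxymethyl group, and N7 is the end of the molecule. The ether oxygen sits one carbon away from C3, and none of its bonds change. The same goes for the bonds inside the dimethylamide group.

Two bonds form. C5-C3 joins the substituted carbon of the diazo compound to the nitrile carbon, and N4-N7 joins the end nitrogen of the diazo compound to the nitrile nitrogen. C5-N9 drops to a single bond. C3-N7 drops to a double bond. Every atom of both molecules stays on board, and no hydrogen moves.

The product, `COC[C:3]1=[N:7][N:4]=[N:9][C@@H:5]1C(=O)N(C)C`, holds one new ring, closed by those two new bonds. It carries no formal charge on N9 or N4. C5 now bears its hydrogen, the dimethylamide group and two ring bonds, and it is drawn as a stereocentre. C3 keeps the methoxymethyl group and has a double bond to N7.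

B3LYP-D3(BJ)/def2-SVP for energies, geometries and harmonic frequencies alike, ideal gases at 298.15 K and 1 atm each; in this class two molecules meet at the saddle point, and barriers count from the separated molecules.

From electronic to Gibbs free energy a barrier adds three changes: zero-point energy, thermal enthalpy, and entropy times minus the temperature.

18.5 kcal/mol in electronic energy, 32.6 kcal/mol in free energy: a correction of +14.1 kcal/mol.

Two molecules become one unit at the saddle point, so free motion turns into vibration: the entropy term alone comes to +13.4 kcal/mol.

Four in five of 47 counted reactions of the class show a correction from +12.7 kcal/mol to +14.6 kcal/mol, median +13.9 kcal/mol; here it lies inside that range.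

Adding 13.9 kcal/mol to the electronic barrier of each of these reactions gave the one in free energy to within 1.2 kcal/mol in at least four cases in five: the margin to keep.

18.5 kcal/mol plus 13.9 kcal/mol makes 32.4 kcal/mol; computed: 32.6 kcal/mol; the gap, 0.2 kcal/mol, lies inside the margin.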